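What happens in `C[CH:2]=[CH2:4].CO[CH:8](C)[N:9]=[C:7]=N>>[H]/N=[C:7](/[N:9]=[C:8](/C)OC)[CH:2](C)[CH3:4]`, how high is the barrier, and what does the transition state look like?

On seeing the two structures, the forecaster thought of a hydrogen transfer of the ene type through a ring of six atoms. Let us read the drawing along with it, slowly. Partner A is `CO[CH:8](C)[N:9]=[C:7]=N`, which bears H8, C7, C8 and N9, and partner B is `[CH2:4]=[CH:2]C`, which bears C2 and C4. H8 sits on C8, and C8 also carries a methoxy group and a methyl group and is bonded to N9. C7 is the central carbon of the nitrogen-carbon-nitrogen chain, doubly bonded to N9 and to the other nitrogen. C2 and C4 are the two carbons of the double bond in partner B, and C4 is its methylene end. Comparing both sides of the arrow, C4-H8 and C2-C7 form, and C8-H8 breaks. C8-N9 rises to a double bond, while C7-N9 and C2-C4 each drop to a single bond.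

Now, how hard should this be? The forecaster reasoned that the double bond of partner B had no polarization or activation to offer. It expected C7 to be electrophilic and to help the C2-C7 bond form. It still expected a barrier above those of ene steps with activated partners. For the geometry, the forecaster reasoned that H8 would stand roughly midway on its journey. It also expected the new carbon-carbon bond to be still long, since its formation should trail the motion of the hydrogen. The forecaster concluded that the transition state should be central, since partner B would be weak and the product would gain conjugation.

Now we can turn to the calculation. What follows is electronic energy at B3LYP-D3(BJ)/def2-SVP in the gas phase wherever nothing else is named, with each barrier counted from the complex of the two partners. For this step the calculation arrives at a barrier in electronic energy above the complex of the two partners at B3LYP-D3(BJ)/def2-SVP in the gas phase that comes to 32.5 kcal/mol. The blind forecast of 35.0 kcal/mol for the barrier in electronic energy above the complex of the two partners at B3LYP-D3(BJ)/def2-SVP in the gas phase was 2.5 kcal/mol too high. The step as a whole comes to a -28.8 kcal/mol reaction energy in electronic energy between the minima at the two ends of the path at B3LYP-D3(BJ)/def2-SVP in the gas phase. The frontier orbitals of the two partners show a gap of 7.5 eV from the HOMO of partner A to the LUMO of partner B and a gap of 7.7 eV from the HOMO of partner B to the LUMO of partner A.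

Next, take the geometry, beginning with the hydrogen's old bond. The optimised structures have a C8-H8 distance of 1.11 Å at the reactant end of the path and a C8-H8 distance of 1.29 Å at the transition state. Regarding this stretched bond, the forecast of 1.35 Å for C8-H8 was 0.06 Å too long, which counts as a hit. At the receiving carbon, the path shows a C4-H8 distance of 1.42 Å and then a C4-H8 distance of 1.10 Å at the product end of the path. For the new carbon-carbon bond, the calculation has a C2-C7 distance of 1.53 Å and a C2-C7 distance of 2.14 Å at the transition state. The forecast of 2.15 Å for C2-C7 was 0.01 Å too long, which counts as a hit.

What remains is the look of the transition state, and for that we need the bonding itself: the bond orders are of Wiberg's kind, in the IAO basis and the charges are IAO charges. Along the path the bonds change in one stage. At the saddle point the three bonds that form or break show C8-H8 with a bond order of 0.52 at the transition state, C4-H8 with a bond order of 0.40 and C2-C7 with a bond order of 0.36. The bond order of C4-H8 at the transition state, 0.40, and that of C2-C7, 0.36, are about the same. The three bonds that change in order show C8-N9 with a bond order of 1.22 at the transition state, C7-N9 with a bond order of 1.63 and C2-C4 with a bond order of 1.44. Expressed as progress, C4-H8 stands at 41% of its change in bond order, C2-C7 stands at 38% of its change in bond order and C8-H8 stands at 44% of its change in bond order. Across the set, on average the three forming and breaking bonds stand at 41% of their change in bond order. The blind forecast that the transition state would be central holds: this is a central transition state. For steps of this kind the more reliable ωB97M-V/def2-TZVP puts the barrier about 6 kcal/mol higher than B3LYP-D3(BJ)/def2-SVP does, which would make it about 38 kcal/mol for this step.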